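For the step `CC[N+:6](=[CH2:9])[O-:7].CO/[CH:8]=[CH:3]/C#N>>CC[N:6]1[CH2:9][C@@H:3](C#N)[C@H:8](OC)[O:7]1`, how high is the barrier, how long are the two forming bonds at the transition state, and where on the path does that transition state stand?

The forecaster saw the structures, the bonds that change, the level, the medium and what was asked, and it saw no number of the calculation. As drawn, from left to right, this step is a 1,3-dipolar cycloaddition of a nitrone to an alkene. Partner A is `[CH2:9]=[N+:6]([O-:7])CC`, which bears N6, O7 and C9, and partner B is `CO/[CH:8]=[CH:3]/C#N`, which bears C3 and C8. As drawn, C9-C3 and O7-C8 form, and C3-C8 and C9-N6 each drop to a single bond. The methoxy group stands on C8 and the cyano group on C3. In the product, N6, C9, C3, C8 and O7 make up a five-membered ring, with the ethyl group on N6.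

The forecaster reasoned that the methoxy group should make C8 the carbon open to attack by O7. It expected the cyano group to give C3 more negative character and to pair it with C9. The forecaster argued that the methoxy group should stabilise positive character on C8, so O7-C8 should run somewhat ahead of C9-C3. It expected a moderate difference between the two lengths, with the carbon-carbon bond the longer. For the barrier, the forecaster assumed that the electronic cost would be moderate. It reasoned that bringing two molecules together should add a large entropic penalty to the free energy. The forecaster concluded that the transition state should be central, with both new bonds partly made.

The path has a single stage, and its transition state is endo, with the reacting atoms in a ring of five atoms. Take the carbon-carbon bond at that point: the optimised structure has C9-C3 at 2.15 Å at the transition state. The forecast of 2.25 Å for C9-C3 proved 0.10 Å too long, which counts as a hit. Turning to the carbon-oxygen bond, the same structure has O7-C8 at 2.01 Å. The forecast of 2.05 Å for O7-C8 proved 0.04 Å too long, which counts as a hit. Along the path the two new bonds then reach C9-C3 at 1.55 Å at the product end of the path and O7-C8 at 1.40 Å.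

How far have the bonds come at the saddle point? By bond order is meant the Wiberg bond order in the IAO basis, by charge the IAO charge, at B3LYP-D3(BJ)/def2-SVP. The forming pair carries a C9-C3 bond order of 0.38 at the transition state and an O7-C8 bond order of 0.39. The bonds of the partners themselves show a C9-N6 bond order of 1.39, a C3-C8 bond order of 1.31 and an N6-O7 bond order of 1.15. Expressed as progress, C9-C3 stands at 40% of its change in bond order, and O7-C8 stands at 39% of its change in bond order. At the transition state, C9-C3 and O7-C8 are about equally far along, and the two forming bonds have made 40% of their change in bond order on average at the transition state. On the position of this saddle point along the path, the blind forecast that the transition state would be central does not hold: this is an early transition state.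

What do the frontier orbitals of the partners offer? The gap from the HOMO of partner A to the LUMO of partner B at B3LYP-D3(BJ)/def2-SVP, 5.0 eV, is smaller than the gap from the HOMO of partner B to the LUMO of partner A at B3LYP-D3(BJ)/def2-SVP, 6.2 eV. As for charge, partner A has given up 0.03 e of charge at the transition state, and partner B has taken up 0.03 e of charge at the transition state.

The energies come next. The level is ωB97M-V/def2-TZVP//B3LYP-D3(BJ)/def2-SVP in the gas phase, the energies are given in free energy (low modes after Grimme, 1 atm) and a barrier is counted from the separated molecules, unless something else is named. Splitting the electronic cost by partner, the electronic distortion energy of partner B at B3LYP-D3(BJ)/def2-SVP in the gas phase, 13.2 kcal/mol, is smaller than that of partner A, 17.3 kcal/mol. The 17.3 kcal/mol of electronic energy to distort partner A, the 13.2 kcal/mol of electronic energy to distort partner B and the electronic interaction energy of -26.8 kcal/mol between them add up to the barrier of 3.7 kcal/mol in electronic energy above the separated molecules at B3LYP-D3(BJ)/def2-SVP in the gas phase. Over the whole step, the calculation gives a -17.5 kcal/mol reaction energy between the separate, relaxed molecules of the two sides, in free energy (low modes after Grimme, 1 atm) at ωB97M-V/def2-TZVP//B3LYP-D3(BJ)/def2-SVP in the gas phase. The height asked for in the question comes out as a barrier of 22.1 kcal/mol above the separated molecules, in free energy (low modes after Grimme, 1 atm) at ωB97M-V/def2-TZVP//B3LYP-D3(BJ)/def2-SVP in the gas phase. The blind forecast of 24.0 kcal/mol for the barrier in free energy (low modes after Grimme, 1 atm) above the separated molecules at ωB97M-V/def2-TZVP//B3LYP-D3(BJ)/def2-SVP in the gas phase proved 1.9 kcal/mol too high, which counts as a hit.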